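A: The forecaster's first thought on seeing `C[C@](C(=O)Nc1ccc(C(=O)N2CCCCC2)cc1Cl)(C(F)(F)F)[OH:8].Cn1cc[n+:2]([C:3](C)=O)c1.CC(=O)[O-:6]>>C[C@](C(=O)Nc1ccc(C(=O)N2CCCCC2)cc1Cl)(C(F)(F)F)[O:8][C:3](C)=O.CC(=O)[OH:6].Cn1cc[n:2]c1` was that C3 of the acetyl methylimidazolium would be a very strong electrophile with an excellent leaving group.

B: What is the step as drawn?

A: What happens here is an acyl transfer from an acyl imidazolium ion to an alcohol, with a carboxylate taking the proton.

B: Then what would oppose so strong an electrophile?

A: The forecaster reasoned that the tertiary O8 would pay a penalty from its neighbouring methyl, trifluoromethyl and amide groups. It thought that the trifluoromethyl group would also weaken the nucleophilicity of O8.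

B: And the acetate?

A: The forecaster expected a tightly bound ion pair in the gas phase, with the acetate held to the hydroxyl group. It reasoned that this pair would raise the barrier, because the acetate would have to stay on H8 while O8 moved toward C3. The forecaster judged that the activation and the penalties would have to be weighed into one figure for the barrier.

B: What should the transition state look like, in that picture?

A: The forecaster reasoned that the acidic hydroxyl and the strongly basic acetate in the gas phase would put H8 in clear transfer, so O8-H8 should be clearly stretched. It reasoned that C3-N2 would be weak in the imidazolium ion and should lengthen noticeably, because charge neutralisation would drive expulsion of the ring. The forecaster expected the ring to be not quite gone while O8 was bonding.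

B: Good. Now the calculation. What stands behind its numbers?

A: The source of the energies and coordinates is a neural network potential named OrbMol v2. The potential approximates ωB97M-V/def2-TZVPD. A small network taught on like steps at the potential's target DFT level adjusted the electronic energies and left the geometries unchanged. Numbers mean gas-phase electronic energy, counted from the reactant-side minimum; at the reactant end the molecules form a single complex.

B: How high is the step, then?

A: The step has a barrier of 6.4 kcal/mol. The blind forecast of 15.0 kcal/mol for the barrier turned out 8.6 kcal/mol too high. The start is one located arrangement of the partners, in one conformer, which need not be the lowest.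

B: And the energy between the two sides?

A: The calculation assigns the step a reaction energy that comes to -11.1 kcal/mol between the two end minima, with the products still together as one complex.

B: Turn to the geometry. What of the two new bonds?

A: The oxygen attacking C3 shows O8-C3 measuring 1.94 Å at the saddle, and the ester in the product has O8-C3 measuring 1.38 Å at the path's end. On the acetate side, the computed structure has H8-O6 of length 1.04 Å in the transition state, and the acetic acid has H8-O6 at 0.98 Å at the product end.

B: How far has each bond changed at the saddle point?

A: GFN2-xTB gave the Wiberg bond orders. The two new bonds show an O8-C3 bond order of 0.34 at the saddle point and an H8-O6 bond order of 0.69. The two breaking bonds show an O8-H8 bond order of 0.14 and a C3-N2 bond order of 0.83.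

B: Now the lengths of those two breaking bonds. What about the hydroxyl group?

A: The computed structures have O8-H8 at 1.02 Å at the reactant end and O8-H8 measuring 1.49 Å in the transition structure. The guess of 1.20 Å for O8-H8 came out 0.29 Å too short.

B: And the bond to the ring?

A: There the computed structures have C3-N2 of length 1.45 Å at the reactant end and C3-N2 measuring 1.52 Å in the transition structure. The forecast of 1.75 Å for C3-N2 ended up 0.23 Å too long. Zero-point energy is not part of the electronic energies, and a hydrogen moves in this step. The path ends with the imidazole off the carbon, and a shallow adduct in between cannot be ruled out at the reference level.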